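The allyl member: `C=CC[N+:5](=[CH2:9])[O-:3].O=C1OC[CH:4]=[CH:2]1>>C=CC[N:5]1[CH2:9][C@H:4]2COC(=O)[C@H:2]2[O:3]1`

The phenyl member: `c1ccc([N+:5](=[CH2:9])[O-:3])cc1.O=C1OC[CH:4]=[CH:2]1>>O=C1OC[C@@H:4]2[CH2:9][N:5](c3ccccc3)[O:3][C@H:2]12`

The pair shown is made of two reactions of a single class: from left to right as drawn, a 1,3-dipolar cycloaddition of a nitrone to an alkene each time.

The only change between the two is the group on N5: an allyl group in the allyl member, a phenyl group in the phenyl member. On the left-hand side of each reaction stand two separate molecules. One is the nitrone, with N5 carrying the positive charge, a double bond to the methylene carbon C9 and a single bond to O3, which carries the negative charge. The other, the same in both members, is a five-membered ring ester with a carbon-carbon double bond between C4 and C2; C2 sits next to the carbonyl carbon, and C4 next to the ring's methylene carbon. On the right-hand side stands one neutral molecule with two fused five-membered rings that share C4 and C2. The new ring runs N5, C9, C4, C2, O3 and back to N5. Two bonds form: C9-C4 and O3-C2. C9-N5 drops to a single bond, and C4-C2 drops to a single bond; the two formal charges are gone as well. The changed group is bonded to N5 on both sides, so it sits on an atom whose bonds change. The allyl group is joined there through its methylene carbon, the phenyl group through a ring carbon. On the right-hand side N5 stands in the new ring between C9 and O3, and the changed group hangs off that ring.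

The same structures, optimised at B3LYP-D3(BJ)/def2-SVP, are used for both kinds of energy, and the harmonic frequencies come from that level; reaction energies are ranked with their signs, the more negative being the lower, and not ranked at 1.0 kcal/mol or less apart; a reaction energy is, for both members, the difference between the separate, relaxed molecules of the two sides, left-hand side subtracted from right-hand side; the four reaction energies are computed at B3LYP-D3(BJ)/def2-SVP for the gas phase; in the zero-point-corrected energy each molecule's electronic energy is raised by the zero-point energy of its harmonic vibrations. In electronic energy the allyl member shows a reaction energy of -27.2 kcal/mol, the phenyl member one of -31.8 kcal/mol: a difference of 4.6 kcal/mol, and the phenyl member lies lower. The allyl member has a reaction energy of -23.1 kcal/mol in the zero-point-corrected energy, the phenyl member one of -27.4 kcal/mol, so that the phenyl member lies 4.3 kcal/mol lower. The difference, the phenyl member's reaction energy less the allyl member's, is what a formal exchange would cost or give: the phenyl member's reaction forwards together with the allyl member's backwards. As the kind of energy changes, the allyl member's reaction energy shifts by +4.1 kcal/mol, the phenyl member's by +4.4 kcal/mol; that takes the difference from -4.6 kcal/mol to -4.3 kcal/mol: a change of 0.3 kcal/mol. For 286 pairs from 353 reactions of the class, a reaction energy shifts by 4.3 kcal/mol in the median, a difference by 0.2 kcal/mol (sizes only); eight in ten differences change by 0.5 kcal/mol at most; of 195 pairs with a lower member in electronic energy, that member is still the lower in the zero-point-corrected energy in 190, the other one in none, and the call is too close in 5; that count includes this pair. Given a further pair from this class, the difference in electronic energy is kept as the estimate in the zero-point-corrected energy, with 0.5 kcal/mol either way covering eight cases out of ten; in 190 of the 195 ranked pairs the lower member stays the same; for a single reaction energy the median shift is 4.3 kcal/mol, two times the difference's 0.2 kcal/mol or more; the counts compare one setting with the other and give no verdict on the harmonic treatment. In this pair the difference changes by 0.3 kcal/mol, within the rule's 0.5 kcal/mol; the ranking is the same both times: the phenyl member lies lower in electronic energy and in the zero-point-corrected energy.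

How often such an estimate holds was counted on some computed cases of the class; for further cases it may hold less often.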